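Look at the two molecules as drawn before you think about any energy. In `C[CH:9]=[N+:8]=[N-:2]` the carbon C9 carries a methyl group and one hydrogen and is double-bonded to N8, which bears the formal positive charge; the terminal N2 bears the negative one. In `CS[CH:7]=[CH2:1]` the carbon C7 carries the methylthio group, and C1 is a plain methylene end.

What has to happen to reach `CS[C@@H:7]1[N:2]=[N:8][C@H:9](C)[CH2:1]1`? Two new bonds are needed: C9-C1 forms, and N2-C7 forms. Count the atoms that take part, C9, N8, N2, C7 and C1, and you have a ring of five, both at the transition state and in the product. In the drawn product C9-N8 drops to a single bond, and C1-C7 drops to a single bond too. Note where the groups end up: the methylthio carbon is joined to nitrogen, the methylene carbon to the methyl-bearing carbon.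

Now the question you came for: how high is the barrier? Before you write anything down, ask what kind of quantity you are quoting. For this lecture the level is ωB97M-V/def2-TZVP//B3LYP-D3(BJ)/def2-SVP in the gas phase and the energies are given in electronic energy, unless something else is named; a barrier is counted from the separated molecules.

With that fixed, the calculation gives a barrier of 12.8 kcal/mol in electronic energy above the separated molecules at ωB97M-V/def2-TZVP//B3LYP-D3(BJ)/def2-SVP in the gas phase.

Is that the only value this saddle point has? Keep the geometry exactly as it is and change only the way the energy is evaluated on it. According to the calculations, the same saddle point gives a barrier in electronic energy above the separated molecules in the gas phase of 8.9 kcal/mol at B3LYP-D3(BJ)/def2-SVP, 12.2 kcal/mol at M06-2X/def2-SVP, 14.0 kcal/mol at M06-2X/def2-TZVP, 10.5 kcal/mol at ωB97M-V/def2-SVP and 12.8 kcal/mol at ωB97M-V/def2-TZVP.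

How does each one stand against the method that produced the geometry? Take them in turn. The calculations show that going from B3LYP-D3(BJ)/def2-SVP to M06-2X/def2-SVP//B3LYP-D3(BJ)/def2-SVP, in electronic energy in the gas phase, raises the barrier by 3.3 kcal/mol. With the other basis for the same functional, going from B3LYP-D3(BJ)/def2-SVP to M06-2X/def2-TZVP//B3LYP-D3(BJ)/def2-SVP, in electronic energy in the gas phase, raises the barrier by 5.1 kcal/mol. For the remaining functional, the calculations show that going from B3LYP-D3(BJ)/def2-SVP to ωB97M-V/def2-SVP//B3LYP-D3(BJ)/def2-SVP, in electronic energy in the gas phase, raises the barrier by 1.6 kcal/mol.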